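The question is where the transition state of the reaction `C[N+:9]([B-:7](Cl)(Cl)[CH2:8][CH:2]=[CH2:3])=[CH2:5]>>C[N:9]([B:7](Cl)Cl)[CH2:5][CH2:3][CH:2]=[CH2:8]` lies on its path and how high its barrier is.

In the reactant, B7 carries two chlorine atoms, and its other two bonds go to N9 and to the methylene carbon C8 of an allyl group. Within that allyl group, C8 is joined to C2, and C2 is doubly bonded to the terminal methylene carbon C3. N9 carries a methyl group and stands in a double bond to the methylene carbon C5. The formal charges are drawn as plus on N9 and minus on B7. The atoms C3, C2, C8, B7, N9 and C5 make a chain of six whose two ends are C3 and C5, so a bond between those ends closes a ring of six atoms.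

In the product, C3-C5 is a new bond and C8-B7 is lost, so the allyl group stands on C5, and the boron atom keeps its two chlorine atoms and N9. C2-C8 rises to a double bond, C3-C2 drops to a single bond and N9-C5 drops to a single bond. The product carries no formal charges.

The step drawn here, read from left to right, is a transfer of the allyl group from boron to the imine carbon within the adduct of an allylborane with an imine, over a ring of six, giving an aminoborane.

The setting, unless another is named: electronic energy, B3LYP-D3(BJ)/def2-SVP, the gas phase, with a barrier measured from the minimum at the reactant end of the path. The transition state computed for this step is a boat. Bond orders are Wiberg bond orders in the IAO basis.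

The atoms to look at are C3 and C5, and the bond C8-B7. At 1% of the stretch of the path in which the bonds change, the electronic energy at B3LYP-D3(BJ)/def2-SVP in the gas phase is 3.3 kcal/mol above the minimum at the reactant end of the path, with C3-C5 at 2.79 Å (bond order 0.06), C8-B7 at 1.67 Å (0.86).

Where does the transition state lie? The transition state lies at 49% of the stretch of the path in which the bonds change.

How high is the barrier? The computed answer is a 12.1 kcal/mol barrier at B3LYP-D3(BJ)/def2-SVP in the gas phase, in electronic energy, above the minimum at the reactant end of the path. Beside it stands a 16.2 kcal/mol barrier at ωB97M-V/def2-TZVP//B3LYP-D3(BJ)/def2-SVP in the gas phase, in electronic energy, above the minimum at the reactant end of the path.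

What do C3-C5 and C8-B7 look like at the middle of the stretch? At 50% of the stretch of the path in which the bonds change, the electronic energy at B3LYP-D3(BJ)/def2-SVP in the gas phase is 12.1 kcal/mol above the minimum at the reactant end of the path, with C3-C5 at 2.03 Å (bond order 0.51), C8-B7 at 1.91 Å (0.56).

How far have the forming and breaking bonds come at the transition state? Early or late is judged here by the bond orders: on average the two forming and breaking bonds have come 43% of their way at the transition state (early under 40%, late over 60%), which makes it central; the place on the way, in per cent of the stretch, is a second measure. Along the path the bonds change in one stage.

Turn to C3-C5 and C8-B7 once more. At 97% of the stretch of the path in which the bonds change, the electronic energy at B3LYP-D3(BJ)/def2-SVP in the gas phase is 11.9 kcal/mol below the minimum at the reactant end of the path, with C3-C5 at 1.59 Å (bond order 0.95), C8-B7 at 2.59 Å (0.06).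

The path goes on beyond the point at 97% of that stretch: the energy there is still 10.8 kcal/mol above the minimum at the product end of the path. The calculation gives a reaction energy of -22.7 kcal/mol at B3LYP-D3(BJ)/def2-SVP in the gas phase, in electronic energy, between the minima at the two ends of the path.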